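The trimethylsiloxy member is drawn as `C[Si](C)(C)O/[C:8]([CH:6]=[CH2:4])=[CH:3]/[CH:1]=[CH:2]\[CH3:7]>>C[Si](C)(C)O[C:8](=[CH:6]/[CH3:4])/[CH:3]=[CH:1]\[CH:2]=[CH2:7]`, and the ethyl member as `CC/[C:8]([CH:6]=[CH2:4])=[CH:3]/[CH:1]=[CH:2]\[CH3:7]>>CC[C:8](=[CH:6]/[CH3:4])/[CH:3]=[CH:1]\[CH:2]=[CH2:7]`.

The pair shown is made of two reactions of a single class: from left to right as drawn, a [1,7]-sigmatropic hydrogen shift each time.

The single change between the two structures is one group: a trimethylsiloxy group in the trimethylsiloxy member, bonded through its oxygen, and an ethyl group in the ethyl member, bonded through a carbon. Each left-hand side is an open chain of seven carbon atoms in the sequence C4, C6, C8, C3, C1, C2, C7, with a methylene end at C4 and a methyl end at C7. Each right-hand side is an isomer of its left-hand side, with the same sequence and the ends exchanged: a methyl end at C4 and a methylene end at C7. In both members, H7-C4 forms and H7-C7 breaks. C8-C6, C1-C3 and C7-C2 rise to double bonds, while C6-C4, C3-C8 and C2-C1 drop to single bonds. On both sides of both members, the changed group stands on C8, itself an atom whose bonds change, two bonds from C4 and four bonds from C7. On the left-hand side, C8 carries the group beside its double bond to C3; on the right-hand side, beside its double bond to C6.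

Lower means more negative or less positive, and a lower member is named only where the two differ by more than 1.0 kcal/mol; what is compared throughout is the electronic reaction energy in the gas phase; right-hand side less left-hand side, taken between the reactant and the product, each at its lowest located minimum: that is either member's reaction energy; the same structures, those optimised at B3LYP-D3(BJ)/def2-SVP, are used at both levels.

At B3LYP-D3(BJ)/def2-SVP the trimethylsiloxy member shows a reaction energy of 1.2 kcal/mol, the ethyl member one of 2.6 kcal/mol; the trimethylsiloxy member's reaction energy is the lower of the two, by 1.4 kcal/mol.

The reaction energies at ωB97M-V/def2-TZVP are 1.7 kcal/mol (the trimethylsiloxy member) and 0.8 kcal/mol (the ethyl member); neither is named as the lower, since 0.9 kcal/mol is too close to call.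

The ethyl member's reaction energy less the trimethylsiloxy member's equals the energy of an exchange on paper, in which the ethyl member's reaction runs forwards and the trimethylsiloxy member's backwards.

The trimethylsiloxy member's reaction energy shifts by +0.5 kcal/mol between B3LYP-D3(BJ)/def2-SVP and ωB97M-V/def2-TZVP; the ethyl member's shifts by -1.8 kcal/mol; the difference was +1.4 kcal/mol and becomes -0.9 kcal/mol: a change of 2.3 kcal/mol.

Within the class (164 counted pairs from 66 reactions), a reaction energy shifts by 0.7 kcal/mol in the median, a difference by 1.2 kcal/mol (sizes only); eight in ten differences change by 2.3 kcal/mol at most; a lower member can be named at B3LYP-D3(BJ)/def2-SVP in 96 pairs: at ωB97M-V/def2-TZVP the same member is lower in 80, the other in none, and the call is too close in 16; this pair is part of that count.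

Looking ahead to the next pair of this class, take the difference as it stands at B3LYP-D3(BJ)/def2-SVP and use that value at ωB97M-V/def2-TZVP: eight pairs out of ten stay within 2.3 kcal/mol; in 80 of the 96 ranked pairs the lower member stays the same; here the difference is no steadier than a single reaction energy, whose median shift is 0.7 kcal/mol against 1.2 kcal/mol; the counts compare one setting with the other and give no verdict on either level.

This pair's own difference changes by 2.3 kcal/mol between the two settings, within the rule's 2.3 kcal/mol; the trimethylsiloxy member lies lower at B3LYP-D3(BJ)/def2-SVP, while at ωB97M-V/def2-TZVP no lower member can be named.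

How often such an estimate holds was counted on some computed cases of the class; for further cases it may hold less often.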